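`COC(=O)[N-:5]/[N+:2](C)=[N:7]/C.C[C:8]#[C:1]Br`

Two bonds have to be made, N7-C8 and N5-C1, and none has to break outright, in this reaction: `COC(=O)[N-:5]/[N+:2](C)=[N:7]/C.C[C:8]#[C:1]Br>>COC(=O)[N:5]1[N:2](C)[N:7](C)[C:8](C)=[C:1]1Br`. As drawn, from left to right, this step is a 1,3-dipolar cycloaddition of an azimine to an alkyne.

The azimine `C/[N:7]=[N+:2](\C)[N-:5]C(=O)OC` is a chain of three nitrogens: N5, N2 and N7. N5 is the end with the formal negative charge, and it carries the methoxycarbonyl group. N2 is the middle atom, with the formal positive charge and a methyl group. N7 is the other end of the chain. It carries a methyl group of its own and is joined to N2 by the drawn double bond, while N5 and N2 are joined by a single bond as drawn.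

The alkyne `C[C:8]#[C:1]Br` has C8 carrying a methyl group and C1 carrying the bromine, with C8-C1 as the triple bond. Neither alkyne carbon has a hydrogen on it.

The pairing of the ends is fixed by the labels: N7 goes to C8, the carbon with the methyl group, and N5 goes to C1, the carbon with the bromine. So the end with the ester-type group meets the bromine-bearing carbon. N7-N2 drops to a single bond. C8-C1 drops to a double bond. At the saddle point the reacting atoms form a ring of five atoms.

The product `COC(=O)[N:5]1[C:1](Br)=[C:8](C)[N:7](C)[N:2]1C` holds a new five-membered ring of three nitrogens and two carbons. Its formal charges are gone, and its one ring double bond is C8-C1, with the methyl group on C8 and the bromine on C1.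

Both barriers are electronic energies in the gas phase, counted from the separated molecules, on geometries from B3LYP-D3(BJ)/def2-SVP. 18.2 kcal/mol at B3LYP/def2-SVP, 8.1 kcal/mol at B3LYP-D3(BJ)/def2-SVP: this step's barrier moves by -10.1 kcal/mol between the two. Among the 255 steps of its class computed alike the median move is -8.8 kcal/mol; between -10.2 kcal/mol and -7.4 kcal/mol lie eight of ten: this step lies inside that span. The barrier at B3LYP/def2-SVP with the class's median added came within 1.4 kcal/mol of the barrier at B3LYP-D3(BJ)/def2-SVP in eight of ten or more of these steps: allow for as much on a next step of the class. For this step too the sum came within the allowance: 9.4 kcal/mol, 1.3 kcal/mol from its barrier at B3LYP-D3(BJ)/def2-SVP.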